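What can be read off the drawings before any energy is asked for? In `C=CC[N+:6](=[CH2:4])[O-:5]` the methylene carbon C4 carries only hydrogens, N6 carries an allyl group, and O5 bears the formal negative charge. In `[CH:9]#[C:1]C1CC1` the terminal carbon C9 has one hydrogen, while C1 holds the cyclopropyl ring. The product `C=CC[N:6]1[CH2:4][CH:9]=[C:1](C2CC2)[O:5]1` is a five-membered ring. C4-C9 forms and O5-C1 forms, C4-N6 drops to a single bond, and the triple bond C9-C1 is drawn as a double bond in the product. At the transition state the reacting atoms form a ring of five atoms.

How high should the climb be? The forecaster reasoned that an alkyne has to bend before it can bond at both ends. It thought that the cyclopropyl group would help only slightly, and it expected some relief from the open methylene end of the nitrone. For the reaction energy, the forecaster argued that two pi bonds would be traded for two sigma bonds, and it expected a neutral five-membered heterocycle to lie clearly below the starting pair.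

A number needs its convention: unless something else is named, an energy here is an electronic energy at ωB97M-V/def2-TZVP on geometries from B3LYP-D3(BJ)/def2-SVP in the gas phase, and a barrier is counted from the separated molecules. With that fixed, the saddle point stands at a barrier of 12.8 kcal/mol in electronic energy above the separated molecules at ωB97M-V/def2-TZVP//B3LYP-D3(BJ)/def2-SVP in the gas phase. On the height of the climb, the blind forecast of 15.0 kcal/mol for the barrier in electronic energy above the separated molecules at ωB97M-V/def2-TZVP//B3LYP-D3(BJ)/def2-SVP in the gas phase was 2.2 kcal/mol too high. The two sides of the equation are separated by a reaction energy of -52.6 kcal/mol in electronic energy between the separate, relaxed molecules of the two sides at ωB97M-V/def2-TZVP//B3LYP-D3(BJ)/def2-SVP in the gas phase. The blind forecast of -42.0 kcal/mol for the reaction energy in electronic energy between the separate, relaxed molecules of the two sides at ωB97M-V/def2-TZVP//B3LYP-D3(BJ)/def2-SVP in the gas phase was 10.6 kcal/mol too high.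

Is the bare electronic value the only one that can be quoted for this saddle point? What does vibration at absolute zero do? In the calculation, going from electronic energy to electronic energy with zero-point energy at B3LYP-D3(BJ)/def2-SVP in the gas phase raises the barrier, counted from the separated molecules, by 1.1 kcal/mol. What of thermal energy? Here going from electronic energy to enthalpy at B3LYP-D3(BJ)/def2-SVP in the gas phase moves the barrier, counted from the separated molecules, by 0.6 kcal/mol, which counts as about the same. The next question is the free energy, and going from electronic energy to free energy (harmonic, 1 atm) at B3LYP-D3(BJ)/def2-SVP in the gas phase raises the barrier, counted from the separated molecules, by 13.3 kcal/mol. This leaves a barrier of 26.1 kcal/mol in free energy (harmonic, 1 atm) above the separated molecules at ωB97M-V/def2-TZVP//B3LYP-D3(BJ)/def2-SVP in the gas phase.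

How far can the softest vibrations be trusted as harmonic oscillators? In the treatment after Grimme, each vibration's entropy lies between that of a harmonic oscillator and that of a free rotor, moving toward the rotor as the vibration gets softer, while zero-point energy and enthalpy stay harmonic. Treated this way, the step shows a barrier of 26.9 kcal/mol in free energy (low modes after Grimme, 1 atm) above the separated molecules at ωB97M-V/def2-TZVP//B3LYP-D3(BJ)/def2-SVP in the gas phase. Which standard state is meant remains to be asked. With the other choice, the computed result is a barrier of 25.0 kcal/mol in free energy (low modes after Grimme, 1 M) above the separated molecules at ωB97M-V/def2-TZVP//B3LYP-D3(BJ)/def2-SVP in the gas phase.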